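Let us begin with what the forecaster could see and what it could not: it had the structures, the bonds that change, the level and the medium, and it had no number from the calculation. We put the step on the board just as it stood there: `CCO/[CH:2]=[CH:7]/[CH2:6][S:1][C:3]#[N:4]>>CCO[C@@H:2]([CH:7]=[CH2:6])[N:4]=[C:3]=[S:1]`. The step drawn here, read from left to right, is a [3,3]-sigmatropic rearrangement of an allylic cyanate or thiocyanate to an isocyanate or isothiocyanate.

Now we read the drawing together. On the left, S1 is bonded to the methylene carbon C6 and to C3, and C3 is triply bonded to N4. C6 is joined to C7, C7 is double-bonded to C2, and C2 carries the ethoxy group. On the right, N4 sits on C2, C2 keeps its ethoxy group, C7 and C6 share the double bond, and C3 stands between N4 and S1 with a double bond to each. So N4-C2 forms and S1-C6 breaks. C6-C7 rises to a double bond, C7-C2 drops to a single bond, and C3-S1 rises to a double bond. At the transition state the atoms S1, C3, N4, C2, C7 and C6 form a ring of six atoms.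

What would somebody expect from this drawing alone? The forecaster reasoned that positive charge should develop across the allyl fragment as S1-C6 stretches. It argued that a lone pair on the oxygen next to C2 would spread that charge. The forecaster concluded that this help should bring the barrier down. It pictured a ring with both partial bonds stretched, and it expected S1-C6 to stay the longer of the two. The forecaster reasoned that the thiocyanate would be a good leaving group and that bonds to sulfur would be long from the start. It argued that a favoured product and an electrophilic C2 should keep the transition state from being late. The forecaster reasoned that the stretching of S1-C6 should keep it from being early. It concluded that the transition state would be central.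

Now we go to the calculation. It locates a saddle point with a single imaginary frequency of 168i cm-1. For the bond that forms we have N4-C2 measuring 1.46 Å at the product end of the path. The optimised saddle point has N4-C2 measuring 2.20 Å at the transition state. The forecast of 2.35 Å for N4-C2 was 0.15 Å too long, which counts as a hit. The bond that breaks starts from S1-C6 measuring 1.90 Å at the reactant end of the path. On the board, the saddle point then carries S1-C6 measuring 2.86 Å at the transition state. On this distance, the forecast of 2.55 Å for S1-C6 was 0.31 Å too short.

We turn from distances to the bonds themselves, and by bond order is meant the Wiberg bond order in the IAO basis, by charge the IAO charge, at B3LYP-D3(BJ)/def2-SVP. The saddle point shows an N4-C2 bond order of 0.25 at the transition state and an S1-C6 bond order of 0.19. Around the cyano end of the ring we write down a C3-S1 bond order of 1.53 and an N4-C3 bond order of 2.39. Along the carbon chain we add a C6-C7 bond order of 1.68 and a C7-C2 bond order of 1.25. How far has each bond come? N4-C2 stands at 27% of its change in bond order, and S1-C6 stands at 79% of its change in bond order. On average the two forming and breaking bonds stand at 53% of their change in bond order, with a synchronicity of 0.50 at the transition state. Turning to the look of the saddle point as a whole, the blind forecast that the transition state would be central holds: the saddle point is central. The path runs in two stages through a single transition state, with no minimum between them. Along the path S1-C6 changes before N4-C2. The motion at the saddle point can be split as well: N4-C2 makes up 68% of the stretching of the two forming and breaking bonds in the imaginary mode, and S1-C6 makes up 32% of the stretching of the two forming and breaking bonds in the imaginary mode.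

Let us also note two atoms of the migrating unit. For nitrogen the calculation places -0.25 e on N4 at the reactant end of the path and -0.38 e on N4 at the transition state. For sulfur the pair is 0.19 e on S1 at the reactant end of the path and -0.10 e on S1 at the transition state.

The energy remains for the end of our board. Here the level is ωB97M-V/def2-TZVP//B3LYP-D3(BJ)/def2-SVP in the gas phase, energies are told in electronic energy and a barrier is measured from the reactant at its lowest located minimum, save where something else is named. The two ends of the step are linked by a -1.0 kcal/mol reaction energy between the reactant and the product, each at its lowest located minimum, in electronic energy at ωB97M-V/def2-TZVP//B3LYP-D3(BJ)/def2-SVP in the gas phase. For the climb to the saddle point, the calculation reports a barrier that comes to 19.6 kcal/mol above the reactant at its lowest located minimum, in electronic energy at ωB97M-V/def2-TZVP//B3LYP-D3(BJ)/def2-SVP in the gas phase. The blind forecast of 19.0 kcal/mol for the barrier in electronic energy above the reactant at its lowest located minimum at ωB97M-V/def2-TZVP//B3LYP-D3(BJ)/def2-SVP in the gas phase was 0.6 kcal/mol too low, which counts as a hit.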